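`[F:1][C:7][F:3].CC(C)(c1ccc(C(F)(F)F)cc1)[C:2]#[CH:6]`

What changes between the two sides of this step, atom by atom, and what can I carry from it to a further step of its kind?

Let us begin with the groups at the reacting atoms, as drawn. C7 carries the two fluorines, F1 and F3, and no other substituent. C6 carries one hydrogen. C2 carries a carbon with two methyl groups and a benzene ring, and that ring has a trifluoromethyl group at its para position. The whole step looks like this: `[F:1][C:7][F:3].CC(C)(c1ccc(C(F)(F)F)cc1)[C:2]#[CH:6]>>CC(C)(c1ccc(C(F)(F)F)cc1)[C:2]1=[CH:6][C@@:7]1([F:1])[F:3]`. The step drawn here, read from left to right, is an addition of a singlet carbene to an alkyne (a cyclopropene forms).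

The left side holds two separate molecules. One is difluorocarbene, a single carbon with two bonds. The other is a terminal alkyne, with C6 at the end of the chain and C2 as its inner alkyne carbon. The right side holds one molecule, a cyclopropene, with a three-membered ring. Its ring atoms are C2, C6 and C7. Two bonds are new on the product side: C7-C6 forms, and C7-C2 forms. No bond of the left side is gone. C6-C2, a triple bond in the alkyne, stands as a double bond in the ring. C7 now has four bonds, to C6, C2, F1 and F3, all of them single. C6 has three partners on the right, namely C2, C7 and its hydrogen. C2 also has three partners: C6, C7 and the side-chain carbon.

All energies are electronic energies in the gas phase; both levels are run on one set of geometries, from B3LYP-D3(BJ)/def2-SVP; a reaction energy is the difference between the separate, relaxed molecules of the two sides. The reaction energy of this step is -54.0 kcal/mol at M06-2X/def2-TZVP, -50.7 kcal/mol at ωB97M-V/def2-TZVP; the shift is +3.3 kcal/mol. For this class (239 counted steps), the shift has its median at +2.7 kcal/mol; +1.9 kcal/mol to +3.4 kcal/mol holds eight of ten; among those counted, this step lies inside that span. For a further step of this class, add 2.7 kcal/mol to the value at M06-2X/def2-TZVP, and the result estimates its reaction energy at ωB97M-V/def2-TZVP, give or take 0.8 kcal/mol, that span's farthest reach from its median; the margin tells how well the one level can stand in for the other in this class, not how accurate either is. For this step the rule yields -54.0 kcal/mol plus 2.7 kcal/mol, that is -51.3 kcal/mol; the value computed at ωB97M-V/def2-TZVP is -50.7 kcal/mol, 0.6 kcal/mol away, inside the margin.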